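`CCC(=O)C(C)(C)[C:3]#[CH:5].C[S:1][OH:2]>>CCC(=O)C(C)(C)[C:3](=[CH2:5])[S@:1](C)=[O:2]`

`CC(C)(c1cccc(Cl)c1)[C:3]#[CH:5].C[S:1][OH:2]>>CC(C)(c1cccc(Cl)c1)[C:3](=[CH2:5])[S@@:1](C)=[O:2]`

One class holds both reactions shown: taken from left to right as drawn, either one is a syn addition of a sulfenic acid to an alkyne over five centres, giving the vinyl sulfoxide.

The propanoyl member and the 3-chlorophenyl member have the same sulfenic acid on the left-hand side: a methyl group on S1, O2 on S1, and H2 on O2. The other molecule on that side is, in each member, a terminal alkyne in which a triple bond joins C3 and C5. C5 carries one hydrogen of its own, and C3 is bonded to a quaternary carbon that bears two methyl groups. The right-hand side of each member holds a single molecule, the vinyl sulfoxide, in which a double bond joins C3 and C5 and C5 is a methylene end. Two bonds form, C3-S1 and C5-H2, and one breaks, O2-H2. C5-C3, drawn triple on the left-hand side, is drawn double on the right-hand side. S1 and O2 are joined by a single bond on the left-hand side and by a double bond on the right-hand side. The one group that is changed is bonded to the quaternary carbon. In the propanoyl member, the carbonyl carbon of the propanoyl group is bonded there; in the 3-chlorophenyl member, a ring carbon of the 3-chlorophenyl group. On both sides of each reaction, the quaternary carbon lies between this group and C3, and the group is bonded to no atom whose bonds change.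

Neither the kind of energy nor the medium changes: each number is an electronic reaction energy in the gas phase; the structures of reactants and products were optimised once, at B3LYP-D3(BJ)/def2-SVP, and both levels use them; which member has the lower, that is the more negative, reaction energy is said only for differences above 1.0 kcal/mol; a reaction energy is, for both members, the difference between the separate, relaxed molecules of the two sides, left-hand side subtracted from right-hand side.

Taken at B3LYP-D3(BJ)/def2-SVP, the reaction energy is -26.9 kcal/mol in the propanoyl member's case and -27.6 kcal/mol in the 3-chlorophenyl member's; neither is named as the lower, since 0.7 kcal/mol is too close to call.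

The reaction energies at ωB97M-V/def2-TZVP are -29.8 kcal/mol (the propanoyl member) and -30.9 kcal/mol (the 3-chlorophenyl member): the 3-chlorophenyl member is lower in reaction energy by 1.1 kcal/mol.

On paper, the 3-chlorophenyl member's reaction forwards and the propanoyl member's backwards add up to an exchange, whose energy is the 3-chlorophenyl member's reaction energy less the propanoyl member's.

Between B3LYP-D3(BJ)/def2-SVP and ωB97M-V/def2-TZVP the shifts in reaction energy are -2.9 kcal/mol for the propanoyl member, -3.3 kcal/mol for the 3-chlorophenyl member; the difference was -0.7 kcal/mol and becomes -1.1 kcal/mol: a change of 0.4 kcal/mol.

In this class, where 217 pairs of 172 reactions are counted, the median shift of a reaction energy is 4.4 kcal/mol in size, the median change of a difference 0.5 kcal/mol; eight in ten differences change by 1.2 kcal/mol or less; 144 pairs can be ranked at B3LYP-D3(BJ)/def2-SVP, and at ωB97M-V/def2-TZVP the ranking is unchanged in 124, reversed in none and lost, as too close, in 20; this pair is one of the pairs counted for the class.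

If a pair is a new one of this class, no correction is applied: the difference at B3LYP-D3(BJ)/def2-SVP is taken over at ωB97M-V/def2-TZVP, and eight times out of ten that misses by 1.2 kcal/mol or less; the lower member stays the lower in 124 of 144 pairs that can be ranked; for a single reaction energy the median shift is 4.4 kcal/mol: at least twice a difference's 0.5 kcal/mol; agreement between the two settings is counted; the accuracy of either level is a separate matter.

Held against that rule, this pair's difference changes by 0.4 kcal/mol, within the rule's 1.2 kcal/mol; no ranking can be given at B3LYP-D3(BJ)/def2-SVP; at ωB97M-V/def2-TZVP the 3-chlorophenyl member is the lower.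

How often such an estimate holds was counted on some computed cases of the class; for further cases it may hold less often.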